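`CC(C)/[CH:4]=[S+:8]/[O-:9].C/[CH:2]=[CH:5]/C=O>>CC(C)[C@H:4]1[S:8][O:9][C@H:2](C)[C@H:5]1C=O`

`CC(C)/[CH:4]=[S+:8]/[O-:9].C/[CH:5]=[CH:2]/C>>CC(C)[C@@H:4]1[S:8][O:9][C@@H:2](C)[C@@H:5]1C`

Read from left to right, both reactions drawn here are of one class: each is a 1,3-dipolar cycloaddition of a sulfine (a thiocarbonyl oxide) to an alkene.

One group separates the two drawings: C5 of the alkene carries a formyl group in the formyl member and a methyl group in the methyl member. The rest is common to both. The sulfine is one and the same molecule in each, a carbon, a sulfur and an oxygen in a row: C4 holds an isopropyl group and one hydrogen and is double-bonded to S8, which bears the positive charge, and S8 is single-bonded to O9, which bears the negative charge. The alkene partner has its double bond between C2 and C5, and C2 carries a methyl group in both members. Two bonds form: C4-C5 joins the carbon end of the sulfine to the alkene, and O9-C2 joins its oxygen end to the alkene. As drawn, none breaks; C4-S8 drops to a single bond, and so does C5-C2. The changed group sits directly on a reacting atom, C5, which gains the new bond to C4. Each product is a neutral five-membered ring running C4, S8, O9, C2, C5, with all the substituents still in place.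

The level B3LYP-D3(BJ)/def2-SVP and the gas phase apply to every barrier here; at 1.0 kcal/mol or less a gap counts as too close to call; a barrier means, for both members, the height above the separated molecules; each structure is optimised at B3LYP-D3(BJ)/def2-SVP, and the harmonic frequencies are computed on it at the same level; 298.15 K and 1 atm, ideal gas, are the conditions of the free energies; the free energy, unlike the electronic energy, counts that two separate molecules give up free motion to reach one saddle point.

In electronic energy the calculation gives 3.3 kcal/mol for the formyl member and 8.7 kcal/mol for the methyl member: the formyl member has the lower barrier, by 5.4 kcal/mol.

The formyl member comes to a barrier of 18.4 kcal/mol in free energy, the methyl member to one of 22.7 kcal/mol: the two lie 4.3 kcal/mol apart, and the formyl member has the lower barrier.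

Going from electronic energy to free energy, the barrier of the formyl member moves by +15.1 kcal/mol, that of the methyl member by +14.0 kcal/mol; the methyl member's barrier less the formyl member's makes a gap of +5.4 kcal/mol before the change and of +4.3 kcal/mol after, a move of 1.1 kcal/mol.

Over 436 counted pairs, made of 356 reactions of this class, by size, the median move is 14.8 kcal/mol for a barrier and 0.4 kcal/mol for a gap, and eight gaps of ten move by 0.8 kcal/mol or less; where the gap is called in electronic energy, in 297 pairs, the order holds in free energy in 245, turns in none and is too close to call in 52; the count takes in this pair too.

Where a further pair of the class comes in, take the gap in electronic energy as the estimate of the gap in free energy, usually to within 0.8 kcal/mol; against a gap's 0.4 kcal/mol, a barrier's own median move is 14.8 kcal/mol: twice as much or more; the 0.8 kcal/mol comes from the spread of the gaps' moves and says nothing of the error of the harmonic treatment.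

Worked on this pair: a move of 1.1 kcal/mol, beyond the allowance of 0.8 kcal/mol; the order of the two holds, with the formyl member the lower in electronic energy as in free energy.

How often such an estimate holds was counted on some computed cases of the class; for further cases it may hold less often.

A basis as small as def2-SVP describes oxidised sulfur poorly. B3LYP-D3(BJ)/def2-SVP puts the electronic barriers too low: on the same geometries ωB97M-V/def2-TZVP gives 15.2 kcal/mol for the formyl member and 19.7 kcal/mol for the methyl member.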